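`CC(C)[C:7]1=[C:3](C)[CH2:2][C:8](=[O:9])[CH2:1]1`

An isopropyl group on C7 and a methyl group on C3 stand at the two ends of the ring double bond in the step drawn as `CC(C)[C:7]1=[C:3](C)[CH2:2][C:8](=[O:9])[CH2:1]1>>CC(C)[C:7]([C:3](C)=[CH2:2])=[CH2:1].[C-:8]#[O+:9]`. As drawn, from left to right, this step is a cheletropic loss of carbon monoxide from a cyclic ketone to a diene.

The reactant `C[C:3]1=[C:7](C(C)C)[CH2:1][C:8](=[O:9])[CH2:2]1` is a five-membered ring of carbon atoms, C7, C3, C2, C8 and C1, with one carbon-carbon double bond, C7-C3, and one ketone group. C8 carries the carbonyl oxygen O9 and is bonded to the ring methylene carbons C1 and C2. C1 is bonded in turn to C7 and C2 to C3, so each methylene group stands between the carbonyl carbon and one end of the double bond. Each of C1 and C2 bears two hydrogens and no other group. The ring is unsymmetrical: C1 is attached to the carbon with the isopropyl group, and C2 to the carbon with the methyl group. The isopropyl group is joined to C7 through its central carbon, which bears two methyl groups and one hydrogen.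

Two bonds break, C1-C8 and C2-C8, and both belong to the carbonyl carbon. C8 departs with O9 as carbon monoxide, `[C-:8]#[O+:9]`, drawn with a triple bond between them, a formal negative charge on C8 and a formal positive charge on O9. No bond forms between atoms that were unbonded in the reactant. The ring is gone in the open-chain diene `[CH2:2]=[C:3](C)[C:7](=[CH2:1])C(C)C`: C1-C7 rises to a double bond, C3-C2 rises to a double bond, and C7-C3 drops to a single bond. C1 and C2 are now methylene ends, while C7 keeps its isopropyl group and C3 its methyl group.

Geometries from B3LYP-D3(BJ)/def2-SVP; on them electronic energies in the gas phase, barriers from the reactant at its lowest located minimum. The barrier of this step: 58.5 kcal/mol at B3LYP/def2-SVP; 56.4 kcal/mol at B3LYP-D3(BJ)/def2-SVP; the move, -2.1 kcal/mol. Over 378 steps of the class, computed alike, that change has a median of -1.1 kcal/mol; its middle eight tenths run from -1.8 kcal/mol to -0.6 kcal/mol: this step lies under the lower end of that span. A next step of this class computed alike: its barrier at B3LYP/def2-SVP plus the class's median, give or take 0.7 kcal/mol, is what to expect at B3LYP-D3(BJ)/def2-SVP: it held in eight of ten or more of these steps. This step's own sum, 57.4 kcal/mol, misses its barrier at B3LYP-D3(BJ)/def2-SVP by 1.0 kcal/mol: more than the allowance.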